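Which bonds have to be made and broken, and between which labelled atoms, in `C[c:9]1[n:7][n:8][cH:5][n:6][n:4]1.CC(=O)N(C)[C:11](C)=[CH2:10]>>CC(=O)N(C)[C@:11]1(C)[C@H:5]2[N:8]=[N:7][C@:9](C)([N:4]=[N:6]2)[CH2:10]1`?

The step drawn here, read from left to right, is a Diels-Alder reaction of an azine with an alkene.

What is the azine? It is a tetrazine, a six-membered ring of four nitrogen atoms and two carbon atoms. The ring runs C9, N7, N8, C5, N6, N4 and back to C9, so two nitrogen atoms stand between the two carbons on either side. C9 bears a methyl group and C5 bears a hydrogen.

What is the alkene? Its double bond is C10-C11. C10 is a methylene end with two hydrogens. C11 bears a methyl group and an amide nitrogen, and that nitrogen carries a methyl group and an acetyl group.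

Which bonds are new? There are two: C9-C10 forms and C5-C11 forms. The methylene end C10 joins the methyl-bearing ring carbon C9, and C11 joins the hydrogen-bearing ring carbon C5.

Which bonds change their order? C10-C11 drops to a single bond. In the azine ring, C9-N4, C9-N7, N6-C5 and N8-C5 each drop to a single bond, while N4-N6 rises to a double bond and N7-N8 rises to a double bond. As drawn, no bond breaks in this step, and every atom of both molecules stays in the one product.

What is new in the product? C5 and C9 are now bridgeheads of a bicycle, linked by three bridges of two atoms each: the two nitrogen pairs and the pair C10 and C11. C5, C9, C10 and C11 each now carry four single bonds.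

In this class two molecules meet at the saddle point; level, geometries and harmonic frequencies: B3LYP-D3(BJ)/def2-SVP; ideal gases, 298.15 K, 1 atm each; barriers count from the separated molecules.

The Gibbs free energy of activation is the electronic barrier plus the changes in zero-point energy and thermal enthalpy, plus the entropy term, which is minus the temperature times the change in entropy.

A correction of +18.6 kcal/mol leads from 9.4 kcal/mol in electronic energy to 28.0 kcal/mol in free energy.

By itself the entropy term is +17.4 kcal/mol: two molecules that moved freely are one unit at the saddle point, and that motion is now vibration.

Over 223 counted reactions of the class: a median of +16.0 kcal/mol, +15.1 kcal/mol to +17.0 kcal/mol for four in five; here it lies over that range.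

A margin of 1.0 kcal/mol around the electronic barrier plus 16.0 kcal/mol took in at least four in five of these reactions: keep it for a further reaction.

Here: 9.4 kcal/mol plus 16.0 kcal/mol makes 25.4 kcal/mol, against 28.0 kcal/mol computed: 2.6 kcal/mol apart, outside the margin.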